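How far has sulfur reached toward the alkyne by the time oxygen is giving up its hydrogen? Let us put the step on the board: `c1ccc([C:3]#[CH:7])nc1.C[S:8][OH:9]>>C[S@@:8](/[CH:7]=[CH:3]/c1ccccn1)=[O:9]`. The step drawn here, read from left to right, is a syn addition of a sulfenic acid to an alkyne over five centres, giving the vinyl sulfoxide. Partner A is `[CH:7]#[C:3]c1ccccn1`, which bears C3 and C7, and partner B is `C[S:8][OH:9]`, which bears H9, S8 and O9.

Now we read the drawing. C3 carries the pyridine ring, on the ring carbon beside the nitrogen, and C7 is the terminal carbon with its own hydrogen. S8 holds a methyl group and O9, and O9 holds H9. Two bonds form, C3-H9 and C7-S8, and one breaks, O9-H9. The triple bond between C3 and C7 is a double bond in the product, and the single bond between S8 and O9 becomes a double bond. So H9 travels to the carbon bearing the ring, and S8 goes to the terminal carbon.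

Is there an intermediate along the way, or do all these changes share one path? The path has a single stage.

What does the saddle point look like? With a single imaginary frequency of 753i cm-1, the optimised structure has 1.48 Å for C3-H9 and 2.31 Å for C7-S8 and 1.14 Å for O9-H9 at the transition state. At the two ends of the path we find an O9-H9 distance of 0.99 Å at the reactant end of the path, then a C3-H9 distance of 1.10 Å at the product end of the path and a C7-S8 distance of 1.81 Å.

Distances alone leave us asking how far each bond has come, so we turn to bond orders. By bond order is meant the Wiberg bond order in the IAO basis, at B3LYP-D3(BJ)/def2-SVP. On that measure we read a C7-S8 bond order of 0.43 at the transition state, a C3-H9 bond order of 0.32 and an O9-H9 bond order of 0.55. As fractions of the whole change, C7-S8 has covered 49% of the way to its product bond order, and C3-H9 has covered 35% of the way to its product bond order. Meanwhile, O9-H9 has covered 28% of the way to its product bond order. Setting sulfur beside oxygen, at the transition state, O9-H9 is less advanced than C7-S8.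

Where does the saddle point lie between the two ends? On average the three forming and breaking bonds stand at 37% of their change in bond order at the transition state, and the saddle point is early.

Now for the energies. What follows is electronic energy at ωB97M-V/def2-TZVP on geometries from B3LYP-D3(BJ)/def2-SVP in the gas phase, with each barrier counted from the separated molecules, wherever nothing else is named. Which pair of frontier orbitals lies closer? The gap from the HOMO of partner B to the LUMO of partner A at B3LYP-D3(BJ)/def2-SVP, 4.7 eV, is smaller than the gap from the HOMO of partner A to the LUMO of partner B at B3LYP-D3(BJ)/def2-SVP, 6.8 eV.

What does it cost to bend each partner into shape? The electronic distortion energy of partner B at B3LYP-D3(BJ)/def2-SVP in the gas phase, 16.8 kcal/mol, is smaller than that of partner A, 18.6 kcal/mol. Against that cost stands an electronic interaction energy of -27.3 kcal/mol between the two distorted partners at the transition state at B3LYP-D3(BJ)/def2-SVP in the gas phase.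

How high is the climb from the separated molecules? The calculation gives a 13.5 kcal/mol barrier at ωB97M-V/def2-TZVP//B3LYP-D3(BJ)/def2-SVP in the gas phase, in electronic energy, above the separated molecules.

And where does the step end? It ends with a reaction energy of -35.2 kcal/mol at ωB97M-V/def2-TZVP//B3LYP-D3(BJ)/def2-SVP in the gas phase, in electronic energy, between the separate, relaxed molecules of the two sides.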